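`[Au+:2]<-1(<-[C:1](#[C:3]1C)c1c(c(cc(c1)Cl)-c1ccc([nH]1)C(=O)NCC)[NH2:4])<-[P:5](C)(C)C`

On both sides of this step the benzene ring keeps its chlorine and its pyrrole, the pyrrole keeps its ethyl amide, C3 keeps its methyl group, P5 keeps its methyl groups, and N4 keeps its hydrogens. With that frame in mind, we write the whole step on the board: `[Au+:2]<-1(<-[C:1](#[C:3]1C)c1c(c(cc(c1)Cl)-c1ccc([nH]1)C(=O)NCC)[NH2:4])<-[P:5](C)(C)C>>[Au:2]([C:1]1=[C:3]([NH2+:4]c2c1cc(cc2-c1ccc(C(NCC)=O)[nH]1)Cl)C)<-[P:5](C)(C)C`

OrbMol v2 (a neural network potential) provided structures and energies. An arrow marks a ligand atom that lends electrons to the metal, and neighbouring carbons with arrows are held side-on as one unit. The ligands of Au2 at the start include trimethylphosphine, and the other partner on the metal is the alkyne C1-C3, with the benzene ring on C1. The ring carbon bearing N4 lies between the carbon carrying C1 and the carbon carrying the pyrrole. What happens here is the closure of a five-membered ring by a neighbouring heteroatom on a gold-bound alkyne. In the drawing C3-N4 forms while Au2-C3 breaks. At the end, Au2 sits on C1, and the new ring is made of C1, C3, N4 and the benzene carbons that carry C1 and N4. C1 and C3 remain bonded, and C3 now carries both N4 and its methyl group. The complex bears one positive charge in all, and no counterion was included. The drawing writes that charge on Au2 at the start and on N4 at the end.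

Now we put our questions on the board. How far has N4 come toward C3 at the top, and how much of the hold on C3 is left there? Does the metal settle onto C1 before the ring is complete? How does the alkyne respond, in its length and in the angle at C1? Does the axis through P5, Au2 and C1 stay straight, and does the phosphine stay in place? How steep is the climb, and how far down is the finish?

We begin with the atoms that change partners. C3-N4 is 2.30 Å at the top and 1.51 Å at the finish. Au2-C3 is 2.27 Å at the outset, 2.73 Å at the top and 3.06 Å at the finish. Then we turn to the other alkyne carbon. At the top Au2-C1 measures 2.11 Å; it is 2.33 Å at the outset and 2.07 Å at the finish. The alkyne itself comes next. At the outset C1-C3 is 1.23 Å, at the top 1.26 Å, at the finish 1.34 Å. At the top the angle Au2-C1-C3 comes to 106°; it is 72° at the outset and 127° at the finish. Last, we check the far side of the metal. The angle P5-Au2-C1 runs from 176° at the top to 179° at the finish. Au2-P5 is 2.30 Å at the outset, 2.30 Å at the top and 2.31 Å at the finish.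

We move on to the energies. OrbMol v2 aims to copy ωB97M-V/def2-TZVPD; a small network taught at that level on similar steps corrected its electronic energies. Zero-point energy is left out of the electronic energies. Values are gas-phase electronic energy, counted from the starting form, save where noted. The path climbs to a saddle point 12.4 kcal/mol above the start in electronic energy. One initial conformer lies behind the barrier. Beside it we write 13.3 kcal/mol as the free energy of activation at 298 K and one atmosphere (Grimme's treatment of low modes). The correction enters the electronic energy only, and the thermal terms are the potential's own. The second minimum sits 11.7 kcal/mol below the first in electronic energy. In free energy at 298 K, end minus start is -6.8 kcal/mol. The board also carries a return barrier of 24.1 kcal/mol in electronic energy. The remaining steps of the cycle were not calculated.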